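In `[CH:7]#[N+:1][S-:4].CCO[CH:3]=[C:2](C)C>>CCO[C@H:3]1[CH:7]=[N:1][S:4][C:2]1(C)C`, the bonds that have to be made are C7-C3 and S4-C2, and no connection between two atoms is lost outright. The step drawn here, read from left to right, is a 1,3-dipolar cycloaddition of a nitrile sulfide to an alkene. The nitrile sulfide is a chain of three heavy atoms: C7, which bears one hydrogen, is triply bonded to N1, and N1 is singly bonded to S4. N1 carries the formal positive charge and S4 the formal negative charge. The alkene has its double bond between C3 and C2; C3 bears one hydrogen and an ethoxy group, attached through its oxygen, and C2 bears two methyl groups. The product is a neutral five-membered ring that runs C3, C7, N1, S4, C2 and back to C3. In this ring, C3-C2 drops to a single bond. C7-N1 is drawn as a triple bond on the reactant side and as a double bond on the product side. The formal charges on N1 and S4 are gone in the product. C3 now has four different substituents, namely hydrogen, the ethoxy group, C7 and C2, and is drawn as a stereocentre. One set of geometries, optimised at B3LYP-D3(BJ)/def2-SVP, serves both levels; a reaction energy is the difference between the separate, relaxed molecules of the two sides; the energies are electronic, in the gas phase. The reaction energy of this step is -43.8 kcal/mol at M06-2X/def2-TZVP, -49.3 kcal/mol at ωB97M-V/def2-TZVP: the reaction energy shifts by -5.5 kcal/mol. Within the class, over 792 counted steps, the median shift is -6.0 kcal/mol and eight of ten fall between -6.6 kcal/mol and -5.3 kcal/mol; this step, one of those counted, lies inside that span. As to a further step of the class, take 6.0 kcal/mol off its reaction energy at M06-2X/def2-TZVP to estimate the one at ωB97M-V/def2-TZVP, with a margin of 0.7 kcal/mol, as far as that span reaches from the median; the margin is on the shift between the two levels alone, not on how accurate either level is. On this step: -43.8 kcal/mol less 6.0 kcal/mol gives -49.8 kcal/mol; the value computed at ωB97M-V/def2-TZVP is -49.3 kcal/mol, a gap of 0.5 kcal/mol, inside the margin.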